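`COC[C:7](COC)=[C:4]=O.C[C:8]#[CH:3]`

Two methoxymethyl groups sit on C7 of the ketene, and a methyl group sits on C8 of the alkyne, with a single hydrogen on its other end, C3: `COC[C:7](COC)=[C:4]=O.C[C:8]#[CH:3]>>COC[C:7]1(COC)[C:4](=O)[CH:3]=[C:8]1C`. The step drawn here, read from left to right, is a [2+2] cycloaddition of a ketene with an alkyne to a cyclobutenone.

The left side holds two molecules. The ketene, `COC[C:7](=[C:4]=O)COC`, has a run of three atoms joined by two double bonds: C7 to C4, then C4 to its oxygen. Each methoxymethyl arm runs from C7 through a methylene carbon to an ether oxygen and ends in a methyl group. The alkyne, `[CH:3]#[C:8]C`, is propyne, with C3 and C8 joined by a triple bond. The right side holds one molecule, `COC[C:7]1(COC)[C:4](=O)[CH:3]=[C:8]1C`, with a four-membered ring of C7, C4, C3 and C8. Two bonds are new there. C7-C8 forms between the carbon bearing the two arms and the carbon bearing the methyl group. C4-C3 forms between the central carbon of the ketene and the hydrogen-bearing end of the alkyne. C7-C4 drops to a single bond. C3-C8, triple on the left, is a double bond in the ring. C4 is a ring ketone carbon in the product, and C7 has four carbon neighbours: C4, C8 and the two methylene carbons.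

The two levels differ in how the energy is computed, not in the structures: the geometries are those of B3LYP-D3(BJ)/def2-SVP; all energies are electronic energies in the gas phase; a reaction energy is the difference between the separate, relaxed molecules of the two sides. At B3LYP/def2-SVP this step's reaction energy is -38.8 kcal/mol; at B3LYP-D3(BJ)/def2-SVP it is -45.5 kcal/mol; that is a shift of -6.7 kcal/mol. For this class (76 counted steps), the median shift is -5.5 kcal/mol, with eight of ten between -7.5 kcal/mol and -4.1 kcal/mol; this step is among those counted and lies inside that span. On a further step of the class, take 5.5 kcal/mol off its reaction energy at B3LYP/def2-SVP to estimate the one at B3LYP-D3(BJ)/def2-SVP, give or take 2.0 kcal/mol, that span's farthest reach from its median; such a margin covers the move from one level to the other and says nothing of the error left at the second. Worked on this step, -38.8 kcal/mol less 5.5 kcal/mol makes -44.3 kcal/mol; the calculation at B3LYP-D3(BJ)/def2-SVP has -45.5 kcal/mol, a gap of 1.2 kcal/mol, inside the margin.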